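`CCC[C:4]1=[C:9](C(F)(F)F)[N:6](C)[C:5](=[O:8])[C:1]1=O`

Notes to self: drawing first, numbers after. C5 carries O8 and sits between N6 and C1, C1 carries the second carbonyl oxygen, N6 carries a methyl group, C9 the trifluoromethyl group and C4 the propyl chain. The ring of the reactant is five-membered. As drawn: `CCC[C:4]1=[C:9](C(F)(F)F)[N:6](C)[C:5](=[O:8])[C:1]1=O>>CCC[C:4](/[C:9](C(F)(F)F)=[N:6]/C)=[C:1]=O.[C-:5]#[O+:8]`.

N6-C5 and C5-C1 are the two bonds that break, and C5 leaves with O8 as carbon monoxide. N6-C9 rises to a double bond, C1-C4 rises to a double bond, C5-O8 rises to a triple bond, and C4-C9 drops to a single bond. As drawn, from left to right, this step is a loss of carbon monoxide from a pyrrole-2,3-dione to an imidoylketene.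

The forecaster reasoned that the two neighbouring carbonyls would make this loss easier than from an ordinary cyclic ketone. It assumed that strong heating would still be needed. The forecaster thought that the stability of carbon monoxide would help the energy balance. It reasoned that breaking two bonds to make a ketene would be costly, and it expected the relief of the carbonyl repulsion to compensate only partly. The forecaster concluded that the electronic reaction energy would be uphill.

For the heights that come next, unless something else is named, barriers are counted from the reactant at its lowest located minimum and given in electronic energy, in the gas phase, at ωB97M-V/def2-TZVP//B3LYP-D3(BJ)/def2-SVP. The calculation finds a 48.8 kcal/mol barrier at ωB97M-V/def2-TZVP//B3LYP-D3(BJ)/def2-SVP in the gas phase, in electronic energy, above the reactant at its lowest located minimum. On that height, the blind forecast of 36.0 kcal/mol for the barrier in electronic energy above the reactant at its lowest located minimum at ωB97M-V/def2-TZVP//B3LYP-D3(BJ)/def2-SVP in the gas phase came out 12.8 kcal/mol too low.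

Now the same saddle point in the other kinds of energy. Next on the ladder is a 45.3 kcal/mol barrier at ωB97M-V/def2-TZVP//B3LYP-D3(BJ)/def2-SVP in the gas phase, in electronic energy with zero-point energy, above the reactant at its lowest located minimum. Then comes a 46.0 kcal/mol barrier at ωB97M-V/def2-TZVP//B3LYP-D3(BJ)/def2-SVP in the gas phase, in enthalpy, above the reactant at its lowest located minimum. The free energy of activation is the free-energy difference between the transition state and the reactant, the quantity that a rate constant depends on. The harmonic treatment brings a 43.9 kcal/mol barrier at ωB97M-V/def2-TZVP//B3LYP-D3(BJ)/def2-SVP in the gas phase, in free energy (harmonic, 1 atm), above the reactant at its lowest located minimum. Changing the treatment of the low modes brings a 44.4 kcal/mol barrier at ωB97M-V/def2-TZVP//B3LYP-D3(BJ)/def2-SVP in the gas phase, in free energy (low modes after Grimme, 1 atm), above the reactant at its lowest located minimum. The standard state is the last switch here, with a 43.9 kcal/mol barrier at ωB97M-V/def2-TZVP//B3LYP-D3(BJ)/def2-SVP in the gas phase, in free energy (harmonic, 1 M), above the reactant at its lowest located minimum and a 44.4 kcal/mol barrier at ωB97M-V/def2-TZVP//B3LYP-D3(BJ)/def2-SVP in the gas phase, in free energy (low modes after Grimme, 1 M), above the reactant at its lowest located minimum.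

Now the zero of the count. The path has a starting minimum of its own, and from it the climb comes out as a 48.7 kcal/mol barrier at ωB97M-V/def2-TZVP//B3LYP-D3(BJ)/def2-SVP in the gas phase, in electronic energy, above the minimum at the reactant end of the path.

Where the step leads is the last question. The step ends at a reaction energy of 32.8 kcal/mol at ωB97M-V/def2-TZVP//B3LYP-D3(BJ)/def2-SVP in the gas phase, in electronic energy, between the minima at the two ends of the path. The other level gives a reaction energy of 41.6 kcal/mol at B3LYP-D3(BJ)/def2-SVP in the gas phase, in electronic energy, between the minima at the two ends of the path. The step also has a reaction energy of 30.3 kcal/mol at ωB97M-V/def2-TZVP//B3LYP-D3(BJ)/def2-SVP in the gas phase, in electronic energy, between the separate, relaxed molecules of the two sides. The blind forecast of 10.0 kcal/mol for the reaction energy in electronic energy between the separate, relaxed molecules of the two sides at ωB97M-V/def2-TZVP//B3LYP-D3(BJ)/def2-SVP in the gas phase came out 20.3 kcal/mol too low.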